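In `[H]/N=[C:1](/C)[CH2:7]/[N:5]=[CH:9]/C>>[H]/N=[C:1](/C)[N:5]1[C@H:9](C)[CH2:7]1`, C7-C9 and C1-N5 have to be made and C7-C1 has to be broken: what does this step look like, and how high is its barrier?

This step is classed by the bonds that change in it: a carbon-carbon bond forms, a carbon-nitrogen bond forms, a carbon-carbon bond breaks and a carbon-nitrogen double bond becomes a single bond; the other members are steps that start from one molecule, taken from a public data set and computed anew, that share this pattern. The class takes in which changing bonds share an atom and leaves out all else in a structure; in size the members go up to 10 non-hydrogen atoms.

Let us start with the reactant, which is one open chain. C1 is the carbon of an imine whose nitrogen carries a hydrogen, and C1 also bears a methyl group and the methylene carbon C7. C7 has two hydrogens and links C1 to N5. N5 carries no hydrogen and stands in a double bond to C9, and C9 bears one hydrogen and a methyl group.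

Now take the changes one bond at a time. C7-C1 breaks. C7-C9 forms between the two carbons bonded to N5. C9-N5 drops to a single bond. C1-N5 forms, and this new bond joins the imine carbon to N5. At the saddle point the reacting atoms C1, C7, C9 and N5 form a ring of four atoms.

The product holds a new three-membered ring of N5, C7 and C9. N5 now bears C1 outside the ring, C9 is a stereocentre with its hydrogen and methyl group, and C1 has two nitrogens.

The geometries come from B3LYP-D3(BJ)/def2-SVP; the barriers, electronic energies in the gas phase, count from the minimum at the reactant end of the path. +2.0 kcal/mol: by so much this step's barrier moves from M06-2X/def2-TZVP, 84.0 kcal/mol, to ωB97M-V/def2-TZVP, 86.0 kcal/mol. Eight of ten of the 101 steps of its class computed alike show a move between -1.2 kcal/mol and +2.2 kcal/mol, with a median of +0.7 kcal/mol: this step lies inside that span. A median move of +0.7 kcal/mol is less than the scatter around it: the allowance counts for more than the median; for a next step computed alike expect the barrier at ωB97M-V/def2-TZVP within 1.9 kcal/mol of its barrier at M06-2X/def2-TZVP plus the class's median: it held in eight of ten or more of these steps. Taken as it is, this step's barrier at M06-2X/def2-TZVP misses the one at ωB97M-V/def2-TZVP by 2.0 kcal/mol; adding the median gives 84.7 kcal/mol and leaves 1.3 kcal/mol: within the allowance. The 101 steps counted include this step.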